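`COc1cccc(C[S:5][O:8][CH2:2][C:1]#[CH:3])c1`

A ring of five atoms, S5, O8, C2, C1 and C3, holds every bond that changes in `COc1cccc(C[S:5][O:8][CH2:2][C:1]#[CH:3])c1>>COc1cccc(C[S@@:5]([CH:3]=[C:1]=[CH2:2])=[O:8])c1`. The reactant is a sulfenate ester of a propargylic alcohol: sulfur S5 is bonded to oxygen O8, O8 stands on the methylene carbon C2, and C2 is joined to the alkyne carbon C1, whose triple bond runs to the terminal carbon C3, which carries one hydrogen. On its other side S5 bears a benzylic methylene group, and the aromatic ring of that benzyl group carries a methoxy group in the meta position. S5 and C3 share no bond in the reactant; the chain through O8, C2 and C1 links them. In the rearrangement, C3-S5 forms and C2-O8 breaks. O8-S5 rises to a double bond, C1-C2 rises to a double bond, and the triple bond C3-C1 drops to a double bond. The product is a sulfoxide: S5 now bears O8 as its sulfinyl oxygen and C3 as the end of an allene, in which C1 is the central carbon and C2 the terminal methylene carbon.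

A card (the numbers of one class's reactions, counted together) of this reaction's class rests on 38 reactions that we have computed ourselves; each is, as drawn, a [2,3]-sigmatropic rearrangement of a propargylic sulfenate to an allenyl sulfoxide; they all start from a prop-2-ynyl sulfenate whose sulfur stands on a CH2 group. All energies here are electronic, at ωB97M-V/def2-TZVP//B3LYP-D3(BJ)/def2-SVP in the gas phase, and a barrier is measured from the minimum at the reactant end of the path. On the card the middle eight tenths of the barriers run from 22.3 kcal/mol to 24.0 kcal/mol, around a median of 23.1 kcal/mol. The card's test on itself: each member is left out in turn and given the median of the others; the mean absolute error is 0.5 kcal/mol, and 100% of the estimates lie within two kcal/mol. This reaction's own estimate, made without it, is 23.1 kcal/mol. This reaction's own calculation finds a barrier of 23.5 kcal/mol. This reaction's barrier falls inside the span of eight of ten of the card's barriers. The estimate stands 0.4 kcal/mol too low, which is about as large as the 0.5 kcal/mol that the card errs by on the mean. At the saddle point, eight of ten of the card's reactions show C3-S5 at 2.27 Å to 2.37 Å; estimate 2.31 Å, calculation 2.32 Å; eight of ten of the card's reactions show C2-O8 at 1.83 Å to 1.94 Å; estimate 1.87 Å, calculation 1.84 Å.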